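Let us put the two molecules on the board and read them slowly. The reaction as drawn is `CC[N+:7](=[CH2:5])[O-:2].C[C:8]#[C:9]CC#N>>CC[N:7]1[CH2:5][C:8](C)=[C:9](CC#N)[O:2]1`.

On the left stands `[CH2:5]=[N+:7]([O-:2])CC`. Its nitrogen, N7, carries an ethyl group and a formal positive charge. N7 is joined to the methylene carbon C5 by a double bond and to O2 by a single bond, and O2 carries the formal negative charge. C5 bears two hydrogens. Beside it stands `C[C:8]#[C:9]CC#N`, whose triple bond joins C8 and C9. C8 carries a methyl group. C9 carries a methylene group, and that methylene carries the cyano group, so the cyano group sits one carbon away from C9.

As drawn, from left to right, this step is a 1,3-dipolar cycloaddition of a nitrone to an alkyne.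

Now we read across the arrow to `CC[N:7]1[CH2:5][C:8](C)=[C:9](CC#N)[O:2]1`. Two bonds form, C5-C8 and O2-C9. The ring that closes has five atoms: N7, C5, C8, C9 and O2. C5-N7 drops to a single bond. C8-C9 is drawn double on this side of the arrow, with the methyl group on C8 and the arm with the cyano group on C9. N7 keeps its ethyl group, and the structure on the right carries no formal charges.

Those are the structures. To follow them along the path we need two conventions. By bond order is meant the Wiberg bond order in the IAO basis. Energies are given in electronic energy at B3LYP-D3(BJ)/def2-SVP in the gas phase and a barrier is counted from the complex of the two partners, unless something else is named.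

On the path we watch the two pairs of atoms that the drawing makes neighbours, C5 with C8 and O2 with C9: once 25% of the stretch of the path in which the bonds change lies behind, the electronic energy at B3LYP-D3(BJ)/def2-SVP in the gas phase has come to 13.6 kcal/mol above the complex of the two partners; C5-C8 measures 2.41 Å (bond order 0.16), O2-C9 measures 2.26 Å (0.16).

Where does the transition state lie on this stretch? 42% of the stretch of the path in which the bonds change lies before the transition state.

How high does that saddle point stand? The calculation finds a 16.7 kcal/mol barrier above the complex of the two partners, in electronic energy at B3LYP-D3(BJ)/def2-SVP in the gas phase, and right beside it stands a 19.6 kcal/mol barrier above the complex of the two partners, in electronic energy at ωB97M-V/def2-TZVP//B3LYP-D3(BJ)/def2-SVP in the gas phase.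

Is this transition state early or late? Early or late is judged here by the bond orders: on average the two forming bonds have come 33% of their way at the transition state (early under 40%, late over 60%), which makes it early; the place on the way, in per cent of the stretch, is a second measure. The path runs in one stage.

Over the saddle point, our eyes stay on C5 with C8 and on O2 with C9: once 97% of the stretch of the path in which the bonds change lies behind, the electronic energy at B3LYP-D3(BJ)/def2-SVP in the gas phase has come to 27.7 kcal/mol below the complex of the two partners; C5-C8 measures 1.57 Å (bond order 0.95), O2-C9 measures 1.47 Å (0.95). The point at 97% of that stretch is not the path's end: its energy stands 13.0 kcal/mol above the minimum at the product end of the path. The calculation gives a reaction energy of -40.7 kcal/mol between the minima at the two ends of the path, in electronic energy at B3LYP-D3(BJ)/def2-SVP in the gas phase.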